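Study note, groups at the reacting atoms, straight off the drawing: `[CH:4]#[N+:9][CH2-:7].C/[CH:3]=[CH:8]/C=O>>C[C@@H:3]1[CH2:7][N:9]=[CH:4][C@H:8]1C=O`. The step drawn here, read from left to right, is a 1,3-dipolar cycloaddition of a nitrile ylide to an alkene. In `[CH:4]#[N+:9][CH2-:7]`, C4 carries one hydrogen and a triple bond to N9, N9 bears the formal plus charge, and C7 is a methylene end with the formal minus charge. In `C/[CH:3]=[CH:8]/C=O`, C3 carries a methyl group and C8 an aldehyde group, and these two groups are trans across the C8-C3 double bond. Two bonds form: C4-C8 joins the aldehyde-bearing carbon to the nitrile carbon, and C7-C3 joins the methyl-bearing carbon to the methylene end. C8-C3 drops to a single bond. The product `C[C@@H:3]1[CH2:7][N:9]=[CH:4][C@H:8]1C=O` is an uncharged five-membered ring of C3, C7, N9, C4 and C8, with a double bond between N9 and C4 and defined stereocentres at C3 and C8. The zero of every barrier is the separated molecules; nothing was optimised in a solvent model: the gas-phase geometries are kept, and the energy in such a model is computed on them as they are; one level serves throughout, B3LYP-D3(BJ)/def2-SVP, and the energies are electronic. For this step the calculation gives a barrier of 3.0 kcal/mol in the gas phase and of 3.7 kcal/mol in a conductor-like polarizable continuum model of acetonitrile, a shift of +0.7 kcal/mol with the change of medium. Across the 166 steps counted in this class, the median shift of the barrier is +1.8 kcal/mol; eight of ten lie between +0.8 kcal/mol and +2.7 kcal/mol; this step belongs to those counted and lies below that span. Where a further step of this class comes in, add 1.8 kcal/mol to its barrier in the gas phase to estimate the one in the conductor-like model of acetonitrile, plus or minus 1.0 kcal/mol, the span's greatest distance from the median; the margin tells how well the one medium's barrier can stand in for the other's, nothing on the continuum model's accuracy; with 1.0 kcal/mol of margin on 1.8 kcal/mol, eight cases of ten share the sign of the shift, while its size runs from +0.8 kcal/mol to +2.7 kcal/mol. Taking this step as the case, 3.0 kcal/mol plus 1.8 kcal/mol is 4.8 kcal/mol, and the calculation in the conductor-like model of acetonitrile has 3.7 kcal/mol; the two lie 1.1 kcal/mol apart, outside the margin; with nothing added the gap would be 0.7 kcal/mol: on this step the rule does worse than leaving the barrier as it is.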